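Which bonds have to be made and broken, and between which labelled atoms, can be read from the drawing: `c1cncc([N+:3]([CH-:7][CH:6]=[CH2:5])=[CH2:9])c1>>c1cncc([N:3]2[CH:7]=[CH:6][CH2:5][CH2:9]2)c1`. The step drawn here, read from left to right, is a 1,5-electrocyclisation of a C-vinyl azomethine ylide.

C9-C5 is the one new bond, a carbon-carbon single bond, and no pair of atoms bonded on the left comes apart on the right. N3-C9 drops to a single bond, and C6-C5 drops to a single bond as well. C7-C6 rises to a double bond. The molecule on the left is an open chain with two formal charges: plus on N3 and minus on C7. N3 has three partners: C9, a methylene end joined to it by the double bond; a pyridine ring, attached through a ring carbon separated from the ring nitrogen by one ring carbon; and C7, which bears one hydrogen and is bonded to C6. C6 also bears one hydrogen, and C5, at the end of the vinyl group, is a second methylene end. The molecule on the right carries no formal charge. It contains a five-membered ring of N3, C7, C6, C5 and C9, with the pyridine ring on N3 and two hydrogens each on C5 and C9.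

Reaction energies are differences between the reactant and the product, each at its lowest located minimum; one set of geometries, optimised at B3LYP-D3(BJ)/def2-SVP, serves both levels; electronic energies in the gas phase are used throughout. The reaction energy of this step is -43.7 kcal/mol at B3LYP-D3(BJ)/def2-SVP, -49.2 kcal/mol at ωB97M-V/def2-TZVP; that is a shift of -5.5 kcal/mol. For this class (124 counted steps), the same change of level shifts the reaction energy by -6.4 kcal/mol in the median, by -8.1 kcal/mol to -3.9 kcal/mol in eight of ten; among those counted, this step lies inside that span. As to a further step of the class, the estimate of the reaction energy at ωB97M-V/def2-TZVP is the value at B3LYP-D3(BJ)/def2-SVP less 6.4 kcal/mol, give or take 2.5 kcal/mol (how far the span above reaches from its median); the margin is on the shift between the two levels alone, not on how accurate either level is. Applied to this step, the rule turns -43.7 kcal/mol into -50.1 kcal/mol (less 6.4 kcal/mol); at ωB97M-V/def2-TZVP the calculation gives -49.2 kcal/mol, a gap of 0.9 kcal/mol, inside the margin.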